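How high is the barrier for the step drawn here?

`CCc1[nH]c2nc(Sc3cccnc3)nc(Cl)c2c1[C:7](C)=[O:5].[IrH+:3]1<-2<-3<-4<-5(<-[NH:1](CC[O:4]1)C)<-[c]1(C)[c-]2([c]3([c]4(C)[c]15C)C)C>>CCc1[nH]c2nc(Sc3cccnc3)nc(Cl)c2c1[C@H:7](C)[OH:5].[Ir+:3]1<-2<-3<-4<-5(<-[c]6(C)[c]2(C)[c]3(C)[c-]5(C)[c]46C)[O:4]CC[N:1]1C`

What happens here is the reduction of a carbonyl group by an iridium hydride and the amine bound beside it. The carbonyl carbon C7 carries a methyl group and a pyrrole ring, and that pyrrole is fused to a pyrimidine ring. The pyrrole also bears an ethyl group, while the pyrimidine bears a chlorine and a sulfur that links it to a pyridine ring. The source of the structures and energies is OrbMol v2, a neural network potential. An arrow marks a ligand atom that lends electrons to the metal, and neighbouring carbons with arrows are held side-on as one unit. What, then, sits on the metal? At the start Ir3 bears pentamethylcyclopentadienyl and an amino alkoxide. N1 carries H1 and a methyl group, an ethylene chain joins N1 to O4, and that chain closes a chelate ring through Ir3, which also carries H3. The whole is neutral, as the charges drawn on the metal and on its ring cancel. Which hydrogens travel? As the drawing has it, C7-H3 and O5-H1 form, and Ir3-H3 and N1-H1 break. In the product form C7 is a stereocentre bearing the former H3, a hydroxyl oxygen, a methyl group and the pyrrole ring, and N1 carries its methyl group and its chain while it stays on Ir3.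

The drawing leaves the placing of the partners open. Do they stay together, and how do they lie against each other? At the start and at the end the two molecules make up one complex. In the arrangement computed, the aromatic ring on C7 faces the ring ligand of Ir3. How far has each hydrogen gone at the saddle point? At the saddle point the hydride lies nearer to carbon than to the metal but still bridges both, and the proton is on the move. Ir3-H3 moves from 1.60 Å in the reactant form to 1.93 Å at the saddle point, and N1-H1 passes from 1.02 Å in the reactant form to 1.22 Å at the saddle. C7-H3 goes from 1.22 Å at the saddle point to 1.09 Å in the product form, and in the product form O5-H1 is 0.96 Å. No length is given for O5-H1 at the saddle, where the method is less certain. How does the carbonyl group respond, and how does the chelate? O5-C7 goes from 1.22 Å in the reactant form to 1.33 Å at the saddle point and to 1.43 Å in the product form. Ir3-N1 is 2.16 Å in the reactant form, 2.10 Å at the saddle and 1.92 Å in the product form, and Ir3-O4 measures 2.01 Å at the saddle, against 2.07 Å in the reactant form and 2.00 Å in the product form. How straight are the paths of the hydrogens? At the saddle point the angle Ir3-H3-C7 comes to 153°, and the angle N1-H1-O5 measures 165° at the saddle.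

OrbMol v2 approximates ωB97M-V/def2-TZVPD, and a small network trained at that level on like steps corrected its electronic energies. What does the climb cost, and is the step uphill overall? Barriers are counted from the starting form, as gas-phase electronic energy. The path passes through a saddle point 26.1 kcal/mol above the start. Just one starting arrangement and conformer of the partners was followed. The profile also holds a return barrier of 24.2 kcal/mol, and the end lies 1.9 kcal/mol above the start. Zero-point energy is left out of the electronic energies. This account covers the single step drawn. Just this one step of the cycle was computed.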